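I begin with what the forecaster could see: the drawn structures, the list of bonds that change, the level, the medium and the question asked. It could see no number from the calculation. I read the drawing the same way. Here is the step: `C[Si](C)(C)O[C:2]1=[CH:4][CH2:1][O:8][C:6](=O)[CH2:7]1>>C[Si](C)(C)O[C:2]([CH:4]=[CH2:1])=[CH2:7].O=[C:6]=[O:8]`. As drawn, from left to right, this step is a retro-hetero-Diels-Alder loss of carbon dioxide from a 3,6-dihydro-2-pyranone to a diene.

The ring of the reactant has six members. Going round it, I meet C2, C4, C1, O8, C6 and C7. The siloxy group stands on C2. C2 and C4 share the ring's carbon-carbon double bond. C6 carries the carbonyl oxygen, and O8 links C6 to C1. C7 is a methylene between C6 and C2. I commit to that inventory before anything else.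

Now the changes as drawn. Two bonds break: C7-C6 and C1-O8. C7-C2, C4-C1 and O8-C6 each rise to a double bond. C2-C4 drops to a single bond. Carbon dioxide leaves, and C7, C2, C4 and C1 remain as a diene with the siloxy group on C2.

The forecaster pictured one cyclic shift of electrons with no intermediate on the way. The forecaster reasoned that the siloxy group would push density toward C7 and C4. It reasoned that this push would support charge separation in the cleavage of C1-O8. The forecaster thought that O8 would pull density away with the departing fragment. It thought that C7-C6 would carry the residual ring bonding. The forecaster judged that C1-O8 would be the more advanced bond in fractional terms. It expected C7-C6 to be the longer of the two in absolute length, since it thought carbon-carbon partial bonds would extend further. The forecaster concluded that the transition state would be central. It expected the loss of carbon dioxide, the new conjugation and the cyclic path to hold the barrier below the range of bond homolysis.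

I leave the forecast there and open the calculation. Charges are IAO charges and bond orders are Wiberg bond orders in the IAO basis, at B3LYP-D3(BJ)/def2-SVP. The optimised structure has a single imaginary frequency of 337i cm-1. Of the stretching of the two breaking bonds in the imaginary mode, C1-O8 makes up 80%.

Energy comes next. Unless something else is named, an energy here is an electronic energy at ωB97M-V/def2-TZVP on geometries from B3LYP-D3(BJ)/def2-SVP in the gas phase, and a barrier is counted from the reactant at its lowest located minimum. For the whole step I note a reaction energy in electronic energy between the separate, relaxed molecules of the two sides at ωB97M-V/def2-TZVP//B3LYP-D3(BJ)/def2-SVP in the gas phase that comes to -0.1 kcal/mol.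

How high is the climb? Next comes a barrier of 33.3 kcal/mol in electronic energy above the reactant at its lowest located minimum at ωB97M-V/def2-TZVP//B3LYP-D3(BJ)/def2-SVP in the gas phase. The blind forecast of 34.0 kcal/mol for the barrier in electronic energy above the reactant at its lowest located minimum at ωB97M-V/def2-TZVP//B3LYP-D3(BJ)/def2-SVP in the gas phase lies 0.7 kcal/mol over the calculated value and counts as a hit.

Now the geometry of the two bonds that break. The carbon-carbon bond runs from a C7-C6 distance of 1.52 Å at the reactant end of the path to a C7-C6 distance of 1.67 Å at the transition state. The forecast of 2.25 Å for C7-C6 is 0.58 Å longer than the calculated value.

The carbon-oxygen bond is the other one. Here the path has a C1-O8 distance of 1.44 Å at the reactant end of the path and a C1-O8 distance of 2.24 Å at the transition state. The forecast of 2.05 Å for C1-O8 is 0.19 Å shorter than the calculated value. The guess that C7-C6 would be the longer of the two at the transition state does not hold.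

What of the atoms that leave as carbon dioxide? For the ring oxygen I read O8 with a charge of -0.33 e at the reactant end of the path and O8 with a charge of -0.47 e at the transition state. For the carbonyl carbon the pair is C6 with a charge of 0.52 e at the reactant end of the path and C6 with a charge of 0.52 e at the transition state.

Bond orders go one bond at a time. The breaking pair shows C7-C6 with a bond order of 0.74 and C1-O8 with a bond order of 0.25. Three ring bonds end up double in the products. The calculation gives them as C7-C2 with a bond order of 1.15 at the transition state, C4-C1 with a bond order of 1.57 and O8-C6 with a bond order of 1.48. The bond between C2 and C4 ends up single. I read C2-C4 with a bond order of 1.30.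

How far along is each breaking bond? C7-C6 stands at 23% of its change in bond order, and C1-O8 stands at 73% of its change in bond order. Along the path C1-O8 changes before C7-C6. Along the path the bonds change in one stage. The two breaking bonds have made 48% of their change in bond order on average at the transition state. For the pair I take a synchronicity of 0.48 at the transition state. On the question of position, the blind forecast that the transition state would be central holds: the transition state is central.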